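The bonds that have to be made in `Cl[C:3]#[N+:4][O-:8].FC(F)(F)Oc1ccc([C:1]#[N:6])cc1>>FC(F)(F)Oc1ccc(-[c:1]2[o:8][n:4][c:3](Cl)[n:6]2)cc1` are C3-N6 and O8-C1. The step drawn here, read from left to right, is a 1,3-dipolar cycloaddition of a nitrile oxide to a nitrile. The nitrile oxide, `[O-:8][N+:4]#[C:3]Cl`, is a chain of three atoms in which C3 is triple-bonded to N4 and N4 is singly bonded to O8. N4 carries a formal positive charge and O8 a formal negative charge. C3 bears one substituent, a chlorine atom. The nitrile, `[N:6]#[C:1]c1ccc(OC(F)(F)F)cc1`, supplies two reacting atoms, the cyano carbon C1 and the cyano nitrogen N6, joined by a triple bond. C1 is attached to a benzene ring, and N6 is terminal. On that benzene ring the trifluoromethoxy group stands para to the cyano group, attached through its own oxygen atom. The new bond C3-N6 joins the chlorine-bearing carbon of the nitrile oxide to the nitrogen of the nitrile. The new bond O8-C1 joins the oxygen of the nitrile oxide to the aryl-bearing carbon of the nitrile. C3-N4 and N6-C1 are the two triple bonds of the reactants, and in the product neither is triple. N4-O8 is drawn as a single bond on both sides of the arrow. At the saddle point the reacting atoms form a ring of five atoms. The product, `FC(F)(F)Oc1ccc(-[c:1]2[n:6][c:3](Cl)[n:4][o:8]2)cc1`, holds a new five-membered oxadiazole ring, in which C3 keeps its chlorine, C1 keeps its aryl group, and N4 and N6 bear no substituent. Both barriers are electronic energies in the gas phase, counted from the separated molecules, on geometries from B3LYP-D3(BJ)/def2-SVP. Between B3LYP-D3(BJ)/def2-SVP and B3LYP-D3(BJ)/def2-TZVP this step's barrier moves by +2.3 kcal/mol: from 6.5 kcal/mol to 8.8 kcal/mol. For that change the class's median is +2.6 kcal/mol over 56 steps computed alike; eight of ten lie between +1.9 kcal/mol and +3.4 kcal/mol; this step lies inside that span. For a next step of this class computed alike: add the class's median to the barrier at B3LYP-D3(BJ)/def2-SVP and allow for 0.8 kcal/mol: in eight of ten or more of these steps the sum lay that near the barrier at B3LYP-D3(BJ)/def2-TZVP. This step's own sum, 9.1 kcal/mol, misses its barrier at B3LYP-D3(BJ)/def2-TZVP by 0.3 kcal/mol: within the allowance; taken as it is, the barrier at B3LYP-D3(BJ)/def2-SVP misses that at B3LYP-D3(BJ)/def2-TZVP by 2.3 kcal/mol; this step is itself among the 56 steps counted.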